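My azide and my alkene are meant to close into one ring: how high is the barrier, and where on the path does the transition state lie?

Let us take it slowly, and start with the bonds that have to be made, reading them off the reaction as drawn, `Clc1ccccc1[N:9]=[N+:8]=[N-:2].C/[CH:5]=[CH:7]/[N+](=O)[O-]>>C[C@@H:5]1[N:9](c2ccccc2Cl)[N:8]=[N:2][C@H:7]1[N+](=O)[O-]`: N9-C5 forms and N2-C7 forms. No bond breaks in the drawing. C5-C7 and N8-N9 each drop to a single bond in the same step.

Now read each molecule on its own. The azide is `[N-:2]=[N+:8]=[N:9]c1ccccc1Cl`, a chain of three nitrogens: N9 carries the benzene ring with its chlorine, N8 stands in the middle, and N2 is the terminal atom. The alkene is `C/[CH:5]=[CH:7]/[N+](=O)[O-]`: C5 carries the methyl group, C7 carries the nitro group, and C5 and C7 are the two ends of the double bond. So N9, the nitrogen with the benzene ring, goes to the methyl-bearing carbon C5, and N2, the terminal nitrogen, goes to the nitro-bearing carbon C7. The product is `C[C@H:5]1[C@H:7]([N+](=O)[O-])[N:2]=[N:8][N:9]1c1ccccc1Cl`, and it holds a new five-membered ring of three nitrogens and two carbons. In it, N9 keeps the benzene ring, C5 keeps the methyl group and C7 keeps the nitro group.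

The step drawn here, read from left to right, is a 1,3-dipolar cycloaddition of an azide to an alkene.

We can now walk along the path from the reactant end. The level is B3LYP-D3(BJ)/def2-SVP in the gas phase, the energies are given in electronic energy and a barrier is counted from the complex of the two partners, unless something else is named. Bond orders are Wiberg bond orders in the IAO basis.

Keep your eye on the two distances N9-C5 and N2-C7 as we go. 1% into the stretch of the path in which the bonds change, the electronic energy at B3LYP-D3(BJ)/def2-SVP in the gas phase stands at 8.8 kcal/mol above the complex of the two partners; N9-C5 is 2.50 Å long (bond order 0.06), N2-C7 is 2.68 Å long (0.04).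

Where does the transition state lie? The transition state lies at 47% of the stretch of the path in which the bonds change.

And how far have the bond changes come there? Judged by how far the bond changes have come at the transition state, 37% on average (under 40% early, over 60% late), the transition state is early; the per cent of the stretch says where it lies on the way, which is another measure. The path has a single stage.

How high does the transition state stand? The climb comes out as a 19.1 kcal/mol barrier at B3LYP-D3(BJ)/def2-SVP in the gas phase, in electronic energy, above the complex of the two partners. Right beside it stands a 21.9 kcal/mol barrier at ωB97M-V/def2-TZVP//B3LYP-D3(BJ)/def2-SVP in the gas phase, in electronic energy, above the complex of the two partners.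

Now look again at N9 and C5, and at N2 and C7, on the other side of the barrier. 98% into the stretch of the path in which the bonds change, the electronic energy at B3LYP-D3(BJ)/def2-SVP in the gas phase stands at 9.1 kcal/mol below the complex of the two partners; N9-C5 is 1.56 Å long (bond order 0.89), N2-C7 is 1.60 Å long (0.92).

The path goes on beyond the point at 98% of that stretch: the energy there is still 5.9 kcal/mol above the minimum at the product end of the path. The step as a whole comes with a reaction energy of -15.0 kcal/mol at B3LYP-D3(BJ)/def2-SVP in the gas phase, in electronic energy, between the minima at the two ends of the path.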